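`c1c[n:5]ccc1C1CCC1.C[C:8](=[O:3])[O:2][OH:1]`

On the left, N5 is the ring nitrogen of a six-membered ring, and the ring position opposite it carries a cyclobutyl group. Both neighbours of N5 are ring carbons bearing hydrogen. In the peracid, O1 bears H1 and is bonded to O2. O2 is attached to C8, which also bears a methyl group and the double-bonded O3. The step as drawn is `c1c[n:5]ccc1C1CCC1.C[C:8](=[O:3])[O:2][OH:1]>>c1c[n+:5]([O-:1])ccc1C1CCC1.C[C:8]([OH:3])=[O:2]`. The step drawn here, read from left to right, is an oxidation of a pyridine at nitrogen to its N-oxide by a peracid. Reading the two sides, the N5-O1 and H1-O3 bonds form, while O1-H1 and O1-O2 break. O2-C8 rises to a double bond and C8-O3 drops to a single bond.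

From these structures one would expect N5 to attack O1 along the axis of the O1-O2 bond, and H1 would pass from O1 to O3 in a single cyclic transition state. The forecaster reasoned that the barrier would depend mostly on how good a nucleophile the nitrogen is and how weak the peroxide bond is. The forecaster thought the cyclobutyl group would lower the barrier a little. The forecaster expected the step to release energy, with the O1-O2 bond traded for a much stronger N5-O1 bond. The forecaster reasoned that delocalisation of the oxide charge into the ring should add to this. The forecaster argued that the new carbonyl and hydroxyl bonds should help to repay the cost of breaking O1-O2 and O1-H1.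

An energy scale comes first. Barriers are counted from the separated molecules; unless something else is named they are given in electronic energy, in the gas phase, at ωB97M-V/def2-TZVP//B3LYP-D3(BJ)/def2-SVP. For the saddle point of this step the calculation gives a 21.9 kcal/mol barrier in electronic energy above the separated molecules at ωB97M-V/def2-TZVP//B3LYP-D3(BJ)/def2-SVP in the gas phase. The blind forecast of 16.0 kcal/mol for the barrier in electronic energy above the separated molecules at ωB97M-V/def2-TZVP//B3LYP-D3(BJ)/def2-SVP in the gas phase lies 5.9 kcal/mol under the calculated value.

The two partners also form a complex at the reactant end of the path. The same saddle point presents a 31.0 kcal/mol barrier in electronic energy above the complex of the two partners at ωB97M-V/def2-TZVP//B3LYP-D3(BJ)/def2-SVP in the gas phase. The distance between the two zeros can also be read at the level used for the geometries. Counted from the complex of the two partners the barrier in electronic energy at B3LYP-D3(BJ)/def2-SVP in the gas phase is 14.0 kcal/mol higher than counted from the separated molecules. The depth of the complex is no sharp number here: in a double-zeta basis close partners borrow each other's basis functions, and that lowers both the complex and the transition state by a few kcal/mol against the separated molecules.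

The level of theory is the next thing to vary, on unchanged geometries. On the geometries optimised at B3LYP-D3(BJ)/def2-SVP, the saddle point's and those of the minima on both sides, the barrier in electronic energy above the separated molecules in the gas phase comes to 11.6 kcal/mol at B3LYP-D3(BJ)/def2-SVP, 12.7 kcal/mol at B3LYP-D3(BJ)/def2-TZVP, 20.0 kcal/mol at ωB97X-D/def2-SVP, 21.4 kcal/mol at ωB97X-D/def2-TZVP and 21.9 kcal/mol at ωB97M-V/def2-TZVP. Each entry can be set against the geometry's own level. Set against B3LYP-D3(BJ)/def2-SVP, B3LYP-D3(BJ)/def2-TZVP//B3LYP-D3(BJ)/def2-SVP raises the barrier, counted from the separated molecules, by 1.1 kcal/mol, both in electronic energy in the gas phase. The second family of levels comes next. Set against B3LYP-D3(BJ)/def2-SVP, ωB97X-D/def2-SVP//B3LYP-D3(BJ)/def2-SVP raises the barrier, counted from the separated molecules, by 8.4 kcal/mol, both in electronic energy in the gas phase. In the same way, set against B3LYP-D3(BJ)/def2-SVP, ωB97X-D/def2-TZVP//B3LYP-D3(BJ)/def2-SVP raises the barrier, counted from the separated molecules, by 9.8 kcal/mol, both in electronic energy in the gas phase.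

What remains is where the step leads. The step has a reaction energy in electronic energy between the separate, relaxed molecules of the two sides at ωB97M-V/def2-TZVP//B3LYP-D3(BJ)/def2-SVP in the gas phase that comes to -21.4 kcal/mol. The blind forecast of -28.0 kcal/mol for the reaction energy in electronic energy between the separate, relaxed molecules of the two sides at ωB97M-V/def2-TZVP//B3LYP-D3(BJ)/def2-SVP in the gas phase lies 6.6 kcal/mol under the calculated value. The path has a reaction energy in electronic energy between the minima at the two ends of the path at ωB97M-V/def2-TZVP//B3LYP-D3(BJ)/def2-SVP in the gas phase that comes to -26.7 kcal/mol. The path also has a reaction energy in electronic energy between the minima at the two ends of the path at B3LYP-D3(BJ)/def2-SVP in the gas phase that comes to -29.0 kcal/mol.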